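Start with the groups that sit on and next to the reacting atoms in this step: `CC(=O)N(C)[C:11]1=[CH:1][CH2:9][CH:10]=[CH:4][CH2:7]1>>CC(=O)N(C)[c:11]1[cH:1][cH:9][cH:10][cH:4][cH:7]1.[H][H]`. The step drawn here, read from left to right, is a loss of dihydrogen from a cyclohexa-1,4-diene to an arene. What do you see in the reactant? The ring has six carbons and two double bonds, and two methylene groups separate those double bonds. C9 is one of them and carries H9 beside an unnamed hydrogen; C7 is the other and carries H7 beside an unnamed hydrogen. Which neighbours do they have? C9 stands between C1 and C10, and each of these is a ring carbon with a single hydrogen. C7 stands between C4, again a ring carbon with a single hydrogen, and C11. C11 is the one substituted ring carbon: it bears an amide nitrogen, and that nitrogen carries a methyl group and an acetyl group. So the amide nitrogen sits on the carbon next to C7, and C9 lies two ring bonds from that carbon.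

Now, which bonds change? Two bonds break, H9-C9 and C7-H7, and one forms, H9-H7, which gives the second product, dihydrogen. You can see four ring bonds drawn single in the reactant, C9-C1, C9-C10, C11-C7 and C7-C4, and these gain double-bond character. The two bonds drawn double, C1-C11 and C4-C10, become ring bonds of the arene. What is new in the product? A benzene ring, with the amide nitrogen on C11 and one hydrogen each on C9 and C7.

Geometries from B3LYP-D3(BJ)/def2-SVP; on them electronic energies in the gas phase, barriers from the reactant at its lowest located minimum. The barrier of this step: 50.7 kcal/mol at M06-2X/def2-TZVP; 50.2 kcal/mol at ωB97M-V/def2-TZVP; the move, -0.5 kcal/mol. The 73 steps of its class computed alike show -0.7 kcal/mol in the median for that change, eight of ten between -0.9 kcal/mol and -0.4 kcal/mol: this step lies inside that span. What to allow for on a next step of this class computed alike: 0.3 kcal/mol around the barrier at M06-2X/def2-TZVP with the class's median added, as in eight of ten or more of these steps. This step's own sum, 50.0 kcal/mol, misses its barrier at ωB97M-V/def2-TZVP by 0.2 kcal/mol: within the allowance; with nothing added the two barriers lie 0.5 kcal/mol apart; this step is one of the 73 steps counted.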